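`C[C:7](=[O:4])[C@@H:8](C1OCCO1)[SiH3:6]`

Start with what you can read off the drawing. C8 carries a silyl group with Si6 at its centre, one hydrogen and a dioxolane ring. Its neighbour C7 bears a methyl group and is double-bonded to the oxygen O4. Here is the reaction as drawn: `C[C:7](=[O:4])[C@@H:8](C1OCCO1)[SiH3:6]>>C/[C:7]([O:4][SiH3:6])=[CH:8]/C1OCCO1`. The step drawn here, read from left to right, is a 1,3-shift of a silyl group from carbon to oxygen.

Compare the two sides and you can name the changes. Si6-O4 forms and Si6-C8 breaks. C7-O4 drops to a single bond, and C8-C7 rises to a double bond. The hydrogen on C8, the methyl group and the dioxolane ring stay where they are.

What would you forecast from these structures alone? One would expect the silyl group to swing from C8 to O4 in a single continuous stage through one transition state. The forecaster reasoned that silicon should readily expand its coordination. It expected O4 to begin bonding to silicon with Si6-C8 still largely intact, so Si6-O4 should change before Si6-C8. The forecaster thought the stronger silicon-oxygen bond should keep the transition state from lying late. It reasoned that both partial bonds should be substantially developed at the saddle, which should place it centrally. The forecaster reasoned that silicon's flexibility should ease the barrier, but the silicon-carbon bond would still have to be broken.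

Now the calculation. Unless the sentence names something else, read every energy as electronic energy at B3LYP-D3(BJ)/def2-SVP in the gas phase and every barrier as measured from the minimum at the reactant end of the path. Charges are IAO charges and bond orders are Wiberg bond orders in the IAO basis.

Keep your eye on Si6 and its two partners, O4 and C8: at 1% of the stretch of the path in which the bonds change, the electronic energy at B3LYP-D3(BJ)/def2-SVP in the gas phase is 10.2 kcal/mol above the minimum at the reactant end of the path, with Si6-O4 at 2.56 Å (bond order 0.06), Si6-C8 at 1.95 Å (0.81).

Where does the transition state lie? The transition state is reached at 54% of the stretch of the path in which the bonds change. The blind forecast that the transition state would be central holds: judged by how far the bond changes have come at the transition state, 54% on average (under 40% early, over 60% late), the transition state is central; the per cent of the stretch says where it lies on the way, which is another measure.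

And do Si6-O4 and Si6-C8 change together or one after the other? Si6-O4 reaches half of its change at 52% of the stretch of the path in which the bonds change, and Si6-C8 reaches half of its change at 51% of that stretch. The blind forecast that Si6-O4 would change before Si6-C8 along the path stays open: the calculation does not settle it.

How high is the climb? The calculation arrives at a barrier that comes to 26.7 kcal/mol above the minimum at the reactant end of the path, in electronic energy at ωB97M-V/def2-TZVP//B3LYP-D3(BJ)/def2-SVP in the gas phase. Beside it stands a barrier that comes to 30.8 kcal/mol above the minimum at the reactant end of the path, in electronic energy at B3LYP-D3(BJ)/def2-SVP in the gas phase. The blind forecast of 27.0 kcal/mol for the barrier in electronic energy above the minimum at the reactant end of the path at B3LYP-D3(BJ)/def2-SVP in the gas phase proved 3.8 kcal/mol too low.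

And the shape of the path? The blind forecast that the path would run in one stage holds: the path runs in one stage.

Look at the same two contacts around Si6 once more: at 98% of the stretch of the path in which the bonds change, the electronic energy at B3LYP-D3(BJ)/def2-SVP in the gas phase is 13.1 kcal/mol above the minimum at the reactant end of the path, with Si6-O4 at 1.73 Å (bond order 0.70), Si6-C8 at 2.81 Å (0.03). The point at 98% of that stretch is not the path's end: its energy stands 18.3 kcal/mol above the minimum at the product end of the path. The step comes out at a reaction energy of -5.2 kcal/mol between the minima at the two ends of the path, in electronic energy at B3LYP-D3(BJ)/def2-SVP in the gas phase.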